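The bonds to make in `CC(=O)/[CH:2]=[CH:7]/[CH:1]=[CH2:8].c1cc(C[CH:3]=[O:5])co1>>CC(=O)[C@@H:2]1[CH:7]=[CH:1][CH2:8][C@H:3](Cc2ccoc2)[O:5]1` are C8-C3 and C2-O5. Nothing has to break outright. C3-O5 drops to a single bond. C8-C1 drops to a single bond. C7-C2 drops to a single bond. C1-C7 rises to a double bond. So I have a chain of four carbons, C2, C7, C1 and C8, and both of its ends take a new bond. The unit C3-O5 bridges those ends. I read the product next: a ring of six atoms, C2, C7, C1, C8, C3 and O5, with the carbonyl group still on C2. The five-membered ring on the side chain at C3 is drawn alike on both sides, so I set it aside.

The step drawn here, read from left to right, is a hetero-Diels-Alder reaction of a diene with a heterodienophile.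

Now I fix the geometry. The saddle point and the minima on both sides were optimised at B3LYP-D3(BJ)/def2-SVP, and every other level here is a single point on those geometries. At the saddle point the reacting atoms form a ring of six atoms, and the shape is endo, with the carbonyl group on C2 s-cis to the C7-C2 double bond.

What is open? How high is the barrier? How far does that number differ from one level to the next? What is the reaction energy at each level? I take these in turn.

What follows is electronic energy at B3LYP-D3(BJ)/def2-SVP in the gas phase, with each barrier counted from the separated molecules, wherever nothing else is named.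

I go through the shifts one level at a time, and I begin here: from B3LYP-D3(BJ)/def2-SVP to M06-2X/6-311+G(d,p)//B3LYP-D3(BJ)/def2-SVP the barrier, counted from the separated molecules, rises by 4.8 kcal/mol; both barriers are in electronic energy in the gas phase. Same functional, other basis set: from B3LYP-D3(BJ)/def2-SVP to M06-2X/def2-TZVP//B3LYP-D3(BJ)/def2-SVP the barrier, counted from the separated molecules, rises by 6.8 kcal/mol; both barriers are in electronic energy in the gas phase. Next, a different functional: from B3LYP-D3(BJ)/def2-SVP to PBE0-D3(BJ)/def2-TZVP//B3LYP-D3(BJ)/def2-SVP the barrier, counted from the separated molecules, rises by 2.0 kcal/mol; both barriers are in electronic energy in the gas phase. And the last of the four: from B3LYP-D3(BJ)/def2-SVP to ωB97X-D/6-311+G(d,p)//B3LYP-D3(BJ)/def2-SVP the barrier, counted from the separated molecules, rises by 5.5 kcal/mol; both barriers are in electronic energy in the gas phase.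

Those are differences. I still need the barriers themselves, and I keep the same order of levels.

With the saddle point and the minima on both sides kept as optimised at B3LYP-D3(BJ)/def2-SVP, the barrier in electronic energy above the separated molecules in the gas phase comes to 17.3 kcal/mol at B3LYP-D3(BJ)/def2-SVP, 22.1 kcal/mol at M06-2X/6-311+G(d,p), 24.1 kcal/mol at M06-2X/def2-TZVP, 19.3 kcal/mol at PBE0-D3(BJ)/def2-TZVP and 22.8 kcal/mol at ωB97X-D/6-311+G(d,p).

Now the other end of the path. I want one number for the two sides at each level, and I start from the geometry's own. The step carries a reaction energy of -24.6 kcal/mol at B3LYP-D3(BJ)/def2-SVP in the gas phase, in electronic energy, between the separate, relaxed molecules of the two sides. The first single point gives a reaction energy of -28.6 kcal/mol at M06-2X/6-311+G(d,p)//B3LYP-D3(BJ)/def2-SVP in the gas phase, in electronic energy, between the separate, relaxed molecules of the two sides. The same functional on its other basis set gives a reaction energy of -27.5 kcal/mol at M06-2X/def2-TZVP//B3LYP-D3(BJ)/def2-SVP in the gas phase, in electronic energy, between the separate, relaxed molecules of the two sides. The next single point gives a reaction energy of -28.8 kcal/mol at PBE0-D3(BJ)/def2-TZVP//B3LYP-D3(BJ)/def2-SVP in the gas phase, in electronic energy, between the separate, relaxed molecules of the two sides. The last one gives a reaction energy of -26.6 kcal/mol at ωB97X-D/6-311+G(d,p)//B3LYP-D3(BJ)/def2-SVP in the gas phase, in electronic energy, between the separate, relaxed molecules of the two sides.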